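The one bond that has to be made in `CC(=O)OC[C:4]#[N+:6][N-:3]/[C:2](C)=[N:8]/C1CC1>>CC(=O)OC[c:4]1[n:6][n:3][c:2](C)[n:8]1C1CC1` is C4-N8, and the drawing marks no bond as broken. On the left the atoms C4, N6, N3, C2 and N8 form an open chain, with a positive formal charge on N6 and a negative one on N3. On the right the same five atoms close a ring and neither formal charge remains. Of the bonds in that chain, C4-N6 is drawn triple on the left, C2-N8 double and N3-C2 single; on the right each of them stands in the ring. The acetoxymethyl group stays on C4, the methyl group on C2 and the cyclopropyl group on N8. The step drawn here, read from left to right, is a ring closure of an N-imidoyl nitrile imine to a 4H-1,2,4-triazole.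

The saddle point and the minima on both sides were optimised at B3LYP-D3(BJ)/def2-SVP, and every other level discussed here is a single point on those structures. Two questions are open. How high is the barrier at each level? And how far does each single-point barrier lie from the value at the geometry's own level?

For what comes next, unless something else is named, barriers are counted from the reactant at its lowest located minimum and given in electronic energy, in the gas phase, at B3LYP-D3(BJ)/def2-SVP. The geometry's own level gives a 4.5 kcal/mol barrier above the reactant at its lowest located minimum, in electronic energy at B3LYP-D3(BJ)/def2-SVP in the gas phase. A single point with another functional gives a 5.4 kcal/mol barrier above the reactant at its lowest located minimum, in electronic energy at M06-2X/6-31G(d)//B3LYP-D3(BJ)/def2-SVP in the gas phase. Three further single points then use one functional with three basis sets. The series opens with a 4.5 kcal/mol barrier above the reactant at its lowest located minimum, in electronic energy at ωB97X-D/def2-SVP//B3LYP-D3(BJ)/def2-SVP in the gas phase. Next comes a 4.2 kcal/mol barrier above the reactant at its lowest located minimum, in electronic energy at ωB97X-D/def2-TZVP//B3LYP-D3(BJ)/def2-SVP in the gas phase. It closes with a 3.7 kcal/mol barrier above the reactant at its lowest located minimum, in electronic energy at ωB97X-D/6-311+G(d,p)//B3LYP-D3(BJ)/def2-SVP in the gas phase.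

Now the step as a whole, from open chain to closed ring. The geometry's own level gives a reaction energy that comes to -56.3 kcal/mol between the reactant and the product, each at its lowest located minimum, in electronic energy at B3LYP-D3(BJ)/def2-SVP in the gas phase. The single points, in the same order, begin with a reaction energy that comes to -65.9 kcal/mol between the reactant and the product, each at its lowest located minimum, in electronic energy at M06-2X/6-31G(d)//B3LYP-D3(BJ)/def2-SVP in the gas phase. Then stands a reaction energy that comes to -65.2 kcal/mol between the reactant and the product, each at its lowest located minimum, in electronic energy at ωB97X-D/def2-SVP//B3LYP-D3(BJ)/def2-SVP in the gas phase. Next comes a reaction energy that comes to -64.4 kcal/mol between the reactant and the product, each at its lowest located minimum, in electronic energy at ωB97X-D/def2-TZVP//B3LYP-D3(BJ)/def2-SVP in the gas phase. The series closes with a reaction energy that comes to -65.0 kcal/mol between the reactant and the product, each at its lowest located minimum, in electronic energy at ωB97X-D/6-311+G(d,p)//B3LYP-D3(BJ)/def2-SVP in the gas phase.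

That leaves the distance of each single-point barrier from the geometry's own level. For the single point with another functional, in electronic energy in the gas phase, the change from B3LYP-D3(BJ)/def2-SVP to M06-2X/6-31G(d)//B3LYP-D3(BJ)/def2-SVP moves the barrier, counted from the reactant at its lowest located minimum, by 0.9 kcal/mol: the two values count as about the same. Turning to the three basis sets, in electronic energy in the gas phase, the change from B3LYP-D3(BJ)/def2-SVP to ωB97X-D/def2-SVP//B3LYP-D3(BJ)/def2-SVP moves the barrier, counted from the reactant at its lowest located minimum, by 0.0 kcal/mol: the two values count as about the same. For the second of them, in electronic energy in the gas phase, the change from B3LYP-D3(BJ)/def2-SVP to ωB97X-D/def2-TZVP//B3LYP-D3(BJ)/def2-SVP moves the barrier, counted from the reactant at its lowest located minimum, by 0.3 kcal/mol: the two values count as about the same. And for the third, in electronic energy in the gas phase, the change from B3LYP-D3(BJ)/def2-SVP to ωB97X-D/6-311+G(d,p)//B3LYP-D3(BJ)/def2-SVP moves the barrier, counted from the reactant at its lowest located minimum, by 0.8 kcal/mol: the two values count as about the same.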